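`COC[C@H:2](C)[C:4](=O)[N:3]=[N+:9]=[N-:5]>>COC[C@H:2](C)[N:3]=[C:4]=O.[N:9]#[N:5]`

`CC(C)C[C@@H:2](C)[C:4](=O)[N:3]=[N+:9]=[N-:5]>>CC(C)C[C@@H:2](C)[N:3]=[C:4]=O.[N:9]#[N:5]`

Read from left to right, both reactions drawn here are of one class: each is a Curtius rearrangement.

The two structures differ at a single position: the group on C2 is methoxymethyl in the methoxymethyl member and isobutyl in the isobutyl member. Each reactant is an acyl azide. Its C2 is a stereocentre carrying a hydrogen, a methyl group, the varied group and the carbonyl carbon C4, and C4 is bonded through N3 to the azide chain of N3, N9 and N5. In both members the same bonds change as drawn: C2-N3 forms, C2-C4 breaks and N3-N9 breaks, so that C2 passes from the carbon C4 to the neighbouring nitrogen N3 in the same step. The C4-N3 bond rises to a double bond, the N9-N5 bond rises to a triple bond, and C4 keeps its oxygen. The varied group is bonded directly to C2, the atom at which one bond forms and another breaks; it holds none of the atoms whose bonds change. Its attachment point is a methylene carbon in both members. Beyond that carbon, the methoxymethyl member has an ether oxygen bearing a methyl group, and the isobutyl member has a carbon bearing two methyl groups. The products of each reaction are an isocyanate, with C2 now bonded to N3 in the chain of N3, C4 and oxygen, and dinitrogen, formed from N9 and N5.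

The two barriers have the same kind of zero: the reactant at its lowest located minimum; the geometries come from B3LYP-D3(BJ)/def2-SVP for both kinds of energy, the harmonic frequencies from the same level; every barrier below is computed at B3LYP-D3(BJ)/def2-SVP in the gas phase; which barrier is the lower is said only for gaps over 1.0 kcal/mol; to get the zero-point-corrected energy, the harmonic vibrations' zero-point energy is added to the electronic energy. The methoxymethyl member's barrier stands at 35.7 kcal/mol and the isobutyl member's at 33.7 kcal/mol in electronic energy: the isobutyl member has the lower barrier, by 2.0 kcal/mol. For the methoxymethyl member the barrier in the zero-point-corrected energy is 32.9 kcal/mol, for the isobutyl member it is 30.8 kcal/mol: the isobutyl member has the lower barrier, by 2.1 kcal/mol. From electronic energy to the zero-point-corrected energy the methoxymethyl member's barrier moves by -2.8 kcal/mol and the isobutyl member's by -2.9 kcal/mol; the gap, the isobutyl member's barrier less the methoxymethyl member's, goes from -2.0 kcal/mol to -2.1 kcal/mol: a move of 0.1 kcal/mol. Over 297 counted pairs, made of 203 reactions of this class, a gap moves by 0.1 kcal/mol in the median where a barrier moves by 3.0 kcal/mol (sizes alone), and by 0.2 kcal/mol or less in eight pairs of ten; of the 146 pairs whose gap is called in electronic energy, the order in the zero-point-corrected energy is the same in 141, the reverse in none and too close to call in 5; this pair is one of those counted. If a further pair of this class is in question, what the gap is in electronic energy serves as the estimate in the zero-point-corrected energy, and eight of ten stay within 0.2 kcal/mol of that; against a gap's 0.1 kcal/mol, a barrier's own median move is 3.0 kcal/mol: twice as much or more; the 0.2 kcal/mol comes from the spread of the gaps' moves and says nothing of the error of the harmonic treatment. Worked on this pair: a move of 0.1 kcal/mol, within the allowance of 0.2 kcal/mol; the isobutyl member has the lower barrier in electronic energy and in the zero-point-corrected energy alike: the order holds.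

How often such an estimate holds was counted on some computed cases of the class; for further cases it may hold less often.

Outside that comparison, on the same geometries, the more reliable ωB97M-V/def2-TZVP gives electronic barriers of 27.9 kcal/mol for the methoxymethyl member and 25.8 kcal/mol for the isobutyl member.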